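Begin with what the forecaster could see, and what it could not. It had the structures, the bonds that change, the level and the medium, and it had no number from the calculation. Put yourself in that seat and read the step as drawn: `COC(=O)[CH:3]=[N+:8]=[N-:9].CC(=O)OCC[C:5]#[CH:7]>>COC(=O)[C@@H:3]1[N:8]=[N:9][C:5](CCOC(C)=O)=[CH:7]1`. The step drawn here, read from left to right, is a 1,3-dipolar cycloaddition of a diazo compound to an alkyne. Partner A is `COC(=O)[CH:3]=[N+:8]=[N-:9]`, which bears C3, N8 and N9, and partner B is `[CH:7]#[C:5]CCOC(C)=O`, which bears C5 and C7.

What can you read off? On partner A, C3 carries a hydrogen and the ester group, N8 has the formal plus charge and N9 the formal minus charge. On partner B, C7 is the terminal alkyne carbon and C5 carries the chain that ends in an ester group. Two bonds form, C3-C7 and N9-C5, and a five-membered ring closes from C3, N8, N9, C5 and C7. C3-N8 drops to a single bond. In the drawn ring, C5 and C7 share a double bond, and N8 and N9 share another.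

What would somebody with only this much in hand make of it? The forecaster assumed that the ester group on C3 would draw electron density from the dipole and that the alkyne would stay essentially unactivated. It reasoned that neither partner would be pushed strongly toward a donor or acceptor role, so that the pairing would be moderately demanding. The forecaster expected the entropy cost of joining two molecules to add to the electronic barrier. The carbon end of the dipole should be the softer, more nucleophilic end, and C7 should be the more accessible alkyne carbon. The forecaster concluded that C3-C7 would be the more advanced bond and that N9-C5 would stay noticeably longer. Trading two pi bonds for two sigma bonds should make the step strongly exergonic, so the transition state should resemble the separated partners more than the ring. The forecaster concluded that the transition state would be early.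

Now the calculation, and you can start with the orbitals. The gap from the HOMO of partner A to the LUMO of partner B at B3LYP-D3(BJ)/def2-SVP, 7.0 eV, is larger than the gap from the HOMO of partner B to the LUMO of partner A at B3LYP-D3(BJ)/def2-SVP, 5.4 eV. The path runs in one stage, through a saddle point with a single imaginary frequency of 493i cm-1. At the transition state the reacting atoms form a ring of five atoms, with the carbonyl group on C3 s-trans.

How high is that saddle point? Unless something else is named, an energy here is a free energy (low modes after Grimme, 1 atm) at M06-2X/def2-TZVP on geometries from B3LYP-D3(BJ)/def2-SVP in the gas phase and a barrier is counted from the separated molecules. For the whole step the calculation has a -23.9 kcal/mol reaction energy in free energy (low modes after Grimme, 1 atm) between the separate, relaxed molecules of the two sides at M06-2X/def2-TZVP//B3LYP-D3(BJ)/def2-SVP in the gas phase. What does it take to bring the partners to the saddle point? The 22.0 kcal/mol of electronic energy to distort partner A, the 10.7 kcal/mol of electronic energy to distort partner B and the electronic interaction energy of -21.1 kcal/mol between them add up to the barrier of 11.6 kcal/mol in electronic energy above the separated molecules at B3LYP-D3(BJ)/def2-SVP in the gas phase. On the geometries optimised at B3LYP-D3(BJ)/def2-SVP, the saddle point's and those of the minima on both sides, the barrier in free energy (low modes after Grimme, 1 atm) above the separated molecules in the gas phase comes to 27.4 kcal/mol at B3LYP-D3(BJ)/def2-SVP, 26.5 kcal/mol at B3LYP-D3(BJ)/6-31G(d), 27.4 kcal/mol at PBE0-D3(BJ)/def2-SVP, 32.0 kcal/mol at PBE0-D3(BJ)/def2-TZVP and 36.7 kcal/mol at M06-2X/def2-TZVP. The blind forecast of 27.0 kcal/mol for the barrier in free energy (low modes after Grimme, 1 atm) above the separated molecules at M06-2X/def2-TZVP//B3LYP-D3(BJ)/def2-SVP in the gas phase came out 9.7 kcal/mol too low.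

Next, the geometry. The computed path has C3-C7 measuring 2.20 Å at the transition state and C3-C7 measuring 1.50 Å at the product end of the path. The blind forecast of 2.22 Å for C3-C7 at the transition state came out 0.02 Å too long, which counts as a hit. For the second new bond, the path has N9-C5 measuring 2.29 Å and N9-C5 measuring 1.44 Å at the product end of the path. The blind forecast of 2.58 Å for N9-C5 at the transition state came out 0.29 Å too long.

How far have the bonds come? By bond order is meant the Wiberg bond order in the IAO basis, by charge the IAO charge, at B3LYP-D3(BJ)/def2-SVP. The bond order of C3-C7 at the transition state, 0.32, and that of N9-C5, 0.27, are about the same. The bonds drawn as multiple bonds show a bond order of 1.25 for C3-N8 at the transition state, a bond order of 2.54 for C7-C5 and a bond order of 2.30 for N8-N9. What about charge passing between the partners? Partner A has given up 0.04 e of charge at the transition state, and partner B has taken up 0.04 e of charge at the transition state. And the motion across the saddle point? C3-C7 makes up 60% of the stretching of the two forming bonds in the imaginary mode, and N9-C5 makes up 40% of the stretching of the two forming bonds in the imaginary mode.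

Where on the path, then, does the saddle point stand? C3-C7 has covered 31% of the way to its product bond order at the transition state, and N9-C5 has covered 25% of the way to its product bond order. On average the two forming bonds stand at 28% of their change in bond order. The blind forecast that the transition state would be early holds: the transition state is early.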